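Which bonds differ between the two sides of the step below, and what margin belongs on a further step of its class?

In `C/[CH:3]=[CH:9]/[CH:6]=[CH:1]\[C:7](c1ccco1)=[C:2]=O>>C[C@H:3]1[CH:9]=[CH:6][CH:1]=[C:7](c2ccco2)[C:2]1=O`, C7 carries a furan ring, attached through the ring carbon next to its oxygen, and also the ketene carbon C2 with its oxygen, while C3, at the far end of the chain, carries a methyl group and one hydrogen. As drawn, from left to right, this step is a six-electron ring closure of a dienylketene to a cyclohexa-2,4-dienone.

The reactant is open, with C2 and C3 as the two ends of the run C2, C7, C1, C6, C9, C3. C2 is double-bonded to both C7 and oxygen. Across C1-C6, the atoms C7 and C9 are drawn cis. Across C9-C3, the methyl group and C6 are drawn trans. The product is a six-membered carbon ring made of those same six atoms, with C2 as its ketone carbon, bonded to C3, C7 and oxygen. C3 is now a ring stereocentre, drawn with one configuration. C2-C3 is the new bond, and it closes the ring. No bond breaks. C2-C7 drops to a single bond. C1-C6 drops to a single bond. C9-C3 drops to a single bond. C7-C1 rises to a double bond. C6-C9 rises to a double bond.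

Electronic energies in the gas phase are used throughout; a reaction energy is the difference between the reactant and the product, each at its lowest located minimum; the geometries come from B3LYP-D3(BJ)/def2-SVP and stay the same at both levels. From B3LYP-D3(BJ)/def2-SVP to B3LYP-D3(BJ)/def2-TZVP this step's reaction energy goes from -31.6 kcal/mol to -27.3 kcal/mol, a shift of +4.3 kcal/mol. Among the 127 steps counted for this class, the median shift is +3.3 kcal/mol and eight of ten fall between +2.5 kcal/mol and +4.2 kcal/mol; this step is among those counted and lies over that span. Given a further step of the class, the class's rule gives that step's reaction energy at B3LYP-D3(BJ)/def2-TZVP as the one at B3LYP-D3(BJ)/def2-SVP plus 3.3 kcal/mol, with a margin of 0.9 kcal/mol, as far as that span reaches from the median; the margin tells how well the one level can stand in for the other in this class, not how accurate either is. This step by the rule: -31.6 kcal/mol plus 3.3 kcal/mol comes to -28.3 kcal/mol; at B3LYP-D3(BJ)/def2-TZVP the calculation gives -27.3 kcal/mol; the two values lie 1.0 kcal/mol apart, outside the margin.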